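What the forecaster could see was the drawn step and the list of bonds that change. The barrier, the lengths and the bond orders stayed hidden from it. The step as drawn is `[H]/[N:7]=[C:1]([CH:2]=O)\[CH:5]=[C:4](\C)O>>C[C:4](O)([CH:2]=O)[CH:5]=[C:1]=[NH:7]`.

What moves? In the reactant C2, the carbon of the formyl group, sits on C1. C1 also carries N7 and is joined through C5 to C4, the enol carbon with its methyl and hydroxyl groups. In the product C2 sits on C4, and C5, C1 and N7 make a cumulated chain. So C4-C2 forms and C1-C2 breaks, and the formyl group passes across the three-carbon frame.

What might a reader of these structures make of that? The forecaster reasoned that the hydroxyl on C4 would make that carbon nucleophilic (a mistake, since an enol's nucleophilic carbon is the far one, here C5) and that C2 would be electrophilic. It argued that C2 would still have to bridge C1 and C4 with both partial bonds long. The forecaster judged that the barrier should stem from that bridging and from the conjugation the reactant would give up.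

And the look of the saddle point? The forecaster thought that shifts of this sort should have fairly symmetric bridging geometries. It concluded that the transition state would be central. C2 was expected to stand roughly equidistant from its two partners, with C4-C2 somewhat shorter than C1-C2.

How high is the climb? For the energies that answer this, the level is ωB97M-V/def2-TZVP//B3LYP-D3(BJ)/def2-SVP in the gas phase and the energies are given in electronic energy, unless something else is named; a barrier is counted from the minimum at the reactant end of the path. On the geometries optimised at B3LYP-D3(BJ)/def2-SVP, the saddle point's and those of the minima on both sides, the barrier in electronic energy above the minimum at the reactant end of the path in the gas phase comes to 87.1 kcal/mol at B3LYP-D3(BJ)/def2-SVP, 83.1 kcal/mol at M06-2X/def2-TZVP and 85.4 kcal/mol at ωB97M-V/def2-TZVP. The blind forecast of 36.0 kcal/mol for the barrier in electronic energy above the minimum at the reactant end of the path at ωB97M-V/def2-TZVP//B3LYP-D3(BJ)/def2-SVP in the gas phase came out 49.4 kcal/mol too low.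

What does the step cost from end to end? The step as a whole carries a 20.3 kcal/mol reaction energy in electronic energy between the minima at the two ends of the path at ωB97M-V/def2-TZVP//B3LYP-D3(BJ)/def2-SVP in the gas phase.

How long are the two partial bonds? The breaking bond starts from C1-C2 measuring 1.50 Å at the reactant end of the path. The optimised saddle point shows C1-C2 measuring 2.04 Å at the transition state. The forecast of 2.15 Å for C1-C2 came out 0.11 Å too long, which counts as a hit. The forming bond ends at C4-C2 measuring 1.54 Å at the product end of the path. The same saddle point has C4-C2 measuring 2.03 Å at the transition state. The forecast of 2.10 Å for C4-C2 came out 0.07 Å too long, which counts as a hit.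

What motion carries the system across? The saddle point has a single imaginary frequency of 821i cm-1. Of the stretching of the two forming and breaking bonds in the imaginary mode, C4-C2 makes up 51%.

How far have the bonds come at that point? For this question, the bond orders are of Wiberg's kind, in the IAO basis and the charges are IAO charges, at B3LYP-D3(BJ)/def2-SVP. The migrating carbon is held by a bond order of 0.37 for C4-C2 at the transition state and a bond order of 0.38 for C1-C2. The frame around it has a bond order of 1.22 for C1-C5, a bond order of 2.06 for C1-N7 and a bond order of 1.21 for C4-C5. C4-C2 has made 40% of its change in bond order, and C1-C2 has made 64% of its change in bond order. At the transition state, C4-C2 is less advanced than C1-C2. Along the path the bonds change in one stage. The two forming and breaking bonds have made 52% of their change in bond order on average at the transition state. The blind forecast that the transition state would be central holds: the saddle point is central.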